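`O=[C:6]=[CH:9]Cl.CC(C)[CH:4]=[O:1]>>CC(C)[C@@H:4]1[C@@H:9](Cl)[C:6](=O)[O:1]1`

`O=[C:6]=[CH:9]F.CC(C)[CH:4]=[O:1]>>CC(C)[C@H:4]1[C@H:9](F)[C:6](=O)[O:1]1`

The two reactions shown share their class: either one, taken from left to right as drawn, is a [2+2] cycloaddition of a ketene with a carbonyl compound to a beta-lactone.

Both members have the same aldehyde on the left-hand side, with an isopropyl group on the carbonyl carbon C4 and the carbonyl oxygen O1. Beside it stands a ketene, in which C6 carries its own oxygen and is doubly bonded to C9. The right-hand side of each member is one molecule, a beta-lactone with a four-membered ring of O1, C4, C9 and C6. This ring has two bonds that the left-hand side lacks: C9-C4 forms, and C6-O1 forms. C4-O1 drops to a single bond, and C9-C6 drops to a single bond. The changed group is the halogen on C9: chlorine in the chloro member, fluorine in the fluoro member. On the left-hand side it sits on the ketene carbon C9, on the right-hand side on the same atom, now a ring carbon bonded to C4 and C6: on each side directly on an atom whose bonds change.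

A difference of 1.0 kcal/mol or less is too close to call; above that, the lower reaction energy is the more negative or less positive one; structures are not part of the comparison: reactants and products are those of B3LYP-D3(BJ)/def2-SVP, and so are the harmonic frequencies; the four reaction energies are computed at B3LYP-D3(BJ)/def2-SVP for the gas phase; for both members the reaction energy is taken between the separate, relaxed molecules of the two sides, right-hand side less left-hand side; free energy is meant at 298.15 K, with each molecule as an ideal gas at 1 atm; two molecules end as one in both reactions: translation and rotation are given up for vibration, a loss of entropy that the free energy counts and the electronic energy does not.

For the reaction energy in electronic energy the calculation returns -38.1 kcal/mol for the chloro member and -44.5 kcal/mol for the fluoro member, so that the fluoro member lies 6.4 kcal/mol lower.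

In free energy the reaction energy of the chloro member is -20.0 kcal/mol and that of the fluoro member -26.4 kcal/mol, so that the fluoro member lies 6.4 kcal/mol lower.

On paper, the fluoro member's reaction forwards and the chloro member's backwards add up to an exchange, whose energy is the fluoro member's reaction energy less the chloro member's.

On going from electronic energy to free energy the reaction energy of the chloro member shifts by +18.1 kcal/mol, the one of the fluoro member by +18.1 kcal/mol; the difference is -6.4 kcal/mol both times: unchanged to the tenth.

For this class the count runs over 461 pairs, which draw on 357 reactions: 0.3 kcal/mol is the median size of a difference's change, 18.1 kcal/mol that of a reaction energy's shift; in eight pairs out of ten the change is 0.7 kcal/mol or less; for the 393 pairs that can be ranked in electronic energy, the ranking in free energy is the same in 378, reversed in none and too close to call in 15; that count includes this pair.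

Given a further pair from this class, estimate the difference in free energy by the one in electronic energy; eight times out of ten the two lie within 0.7 kcal/mol; in 378 of the 393 ranked pairs the lower member stays the same; single reaction energies are shifted at least twice as much, 18.1 kcal/mol against 0.3 kcal/mol in the median; whether the harmonic treatment is right in itself, these counts do not say.

The rule holds exactly here: the difference is the same to the tenth at both settings; the fluoro member stays the lower member, in electronic energy and in free energy.

How often such an estimate holds was counted on some computed cases of the class; for further cases it may hold less often.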